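`C[Si](C)(C)[CH:5]=[N+:6]=[N-:3].C[C:7]1=[CH:9]C1`

Start with the bonds, class. Two new bonds have to be made: C5-C7 forms and N3-C9 forms. No bond is broken outright. Look at the two molecules you bring in: `C[Si](C)(C)[CH:5]=[N+:6]=[N-:3]`, where C5 carries the trimethylsilyl group and N3 is the terminal nitrogen with the formal negative charge, and `C[C:7]1=[CH:9]C1`, a three-membered ring in which C7 bears the methyl group and C9 bears a hydrogen. What else has to change? C7-C9 drops to a single bond, and C5-N6 drops to a single bond as well. The product is `C[Si](C)(C)[C@H:5]1[N:6]=[N:3][C@H:9]2C[C@@:7]12C`, and in it you find the silyl-bearing C5 joined to the methyl-bearing C7. Follow the labels round: C5, N6, N3, C9, C7, and back to C5. At the transition state the reacting atoms form a ring of five atoms.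

Now the questions for you. How high is the barrier of this step? And when somebody quotes you the barrier, which number do they mean?

You need a convention before any number makes sense, and ours is this: what follows is electronic energy at ωB97M-V/def2-TZVP on geometries from B3LYP-D3(BJ)/def2-SVP in the gas phase wherever nothing else is named, with each barrier counted from the separated molecules. Under that convention the saddle point stands at a barrier of 14.0 kcal/mol in electronic energy above the separated molecules at ωB97M-V/def2-TZVP//B3LYP-D3(BJ)/def2-SVP in the gas phase.

Is that the only number this saddle point can carry? Let us keep every geometry fixed and change only the level. You then find that with the saddle point and the minima on both sides kept as optimised at B3LYP-D3(BJ)/def2-SVP, the barrier in electronic energy above the separated molecules in the gas phase comes to 9.6 kcal/mol at B3LYP-D3(BJ)/def2-SVP, 12.6 kcal/mol at B3LYP-D3(BJ)/def2-TZVP, 12.6 kcal/mol at ωB97X-D/def2-SVP and 14.0 kcal/mol at ωB97M-V/def2-TZVP.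

How does each of these stand against the level that produced the geometries? Take the change of basis set: set against B3LYP-D3(BJ)/def2-SVP, B3LYP-D3(BJ)/def2-TZVP//B3LYP-D3(BJ)/def2-SVP raises the barrier, counted from the separated molecules, by 3.0 kcal/mol, both in electronic energy in the gas phase. Then take the change of functional: set against B3LYP-D3(BJ)/def2-SVP, ωB97X-D/def2-SVP//B3LYP-D3(BJ)/def2-SVP raises the barrier, counted from the separated molecules, by 2.9 kcal/mol, both in electronic energy in the gas phase.

What remains is the medium, and there are two to look at. For the first, going from the gas phase to a conductor-like polarizable continuum model of toluene at B3LYP-D3(BJ)/def2-SVP, in electronic energy, moves the barrier, counted from the separated molecules, by 0.3 kcal/mol, which counts as about the same. For the second, going from the gas phase to a conductor-like polarizable continuum model of acetonitrile at B3LYP-D3(BJ)/def2-SVP, in electronic energy, moves the barrier, counted from the separated molecules, by 0.4 kcal/mol, which counts as about the same.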